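What exactly changes in this step, and how far does its barrier depend on the kind of calculation used?

Let us read the groups off the drawing: `CNC(=O)[CH:6]=[CH2:9].FC(F)(F)[C:10](=[O:3])[O:8][OH:2]>>CNC(=O)[C@@H:6]1[CH2:9][O:2]1.FC(F)(F)[C:10]([OH:3])=[O:8]`. In the alkene `[CH2:9]=[CH:6]C(=O)NC`, C6 bears one hydrogen and the carbonyl carbon of an amide whose nitrogen carries a methyl group and a hydrogen, while C9 is a methylene end with two hydrogens and no further group. In the peracid `[O:3]=[C:10]([O:8][OH:2])C(F)(F)F`, C10 bears the trifluoromethyl group, is double-bonded to O3 and singly bonded to O8; O8 is joined to O2, and O2 carries H2. The step drawn here, read from left to right, is an epoxidation of an alkene by a peracid (the Prilezhaev reaction).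

Now follow the atoms. O2 is the oxygen that passes to the alkene: C9-O2 forms and C6-O2 forms, both in the same step. C9-C6 drops to a single bond. On the peracid side, O2-O8 breaks and O2-H2 breaks, which leaves O2 with no tie to its old partner. H2 goes across to the carbonyl oxygen, where H2-O3 forms. C10-O3 drops to a single bond, and O8-C10 rises to a double bond. The bonds of the amide group and of the trifluoromethyl group stay as drawn.

What is new in `CNC(=O)[C@@H:6]1[CH2:9][O:2]1` is a three-membered ring of C6, C9 and O2, with the amide group still on C6. What is new in `[O:8]=[C:10]([OH:3])C(F)(F)F` is a carboxylic acid group, with the former H2 on O3 and O8 as its carbonyl oxygen.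

The geometries come from B3LYP-D3(BJ)/def2-SVP; the barriers, electronic energies in the gas phase, count from the separated molecules. +11.9 kcal/mol: by so much this step's barrier moves from B3LYP-D3(BJ)/def2-SVP, 8.9 kcal/mol, to ωB97M-V/def2-TZVP, 20.8 kcal/mol. The 149 steps of its class computed alike show +12.4 kcal/mol in the median for that change, eight of ten between +10.9 kcal/mol and +13.4 kcal/mol: this step lies inside that span. A next step of this class computed alike: its barrier at B3LYP-D3(BJ)/def2-SVP plus the class's median, give or take 1.5 kcal/mol, is what to expect at ωB97M-V/def2-TZVP: it held in eight of ten or more of these steps. This step's own sum, 21.3 kcal/mol, misses its barrier at ωB97M-V/def2-TZVP by 0.5 kcal/mol: within the allowance.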